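`C/[CH:2]=[CH:7]\[CH:3]=[CH2:4].O=[N+]([O-])[CH:1]=[CH2:9]>>C[C@H:2]1[CH:7]=[CH:3][CH2:4][C@H:1]([N+](=O)[O-])[CH2:9]1`

`C/[CH:2]=[CH:7]\[CH:3]=[CH2:4].O=C[CH:1]=[CH2:9]>>C[C@@H:2]1[CH:7]=[CH:3][CH2:4][C@@H:1](C=O)[CH2:9]1`

The two reactions drawn here belong to one class: read from left to right, each is a Diels-Alder reaction.

One group separates the two drawings: the nitro member has a nitro group on C1, and the formyl member has a formyl group on that atom. The diene in both is `[CH2:4]=[CH:3]/[CH:7]=[CH:2]\C`, cis-pentadiene. Its four diene carbons run C2, C7, C3, C4, with a methyl group on C2 and a methylene end at C4. The alkene partner is nitroethene, `[CH2:9]=[CH:1][N+](=O)[O-]`, in the nitro member and propenal, `[CH2:9]=[CH:1]C=O`, in the formyl member. In each partner, C1 carries the changed group and C9 is a methylene end.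

Two bonds form in both reactions: C4-C1 and C2-C9. No whole bond breaks as drawn. C4-C3, C7-C2 and C1-C9 each drop to a single bond, and C3-C7 rises to a double bond. The changed group stands directly on C1, an atom of the new bond C4-C1.

The products are the cyclohexenes `C[C@H:2]1[CH:7]=[CH:3][CH2:4][C@H:1]([N+](=O)[O-])[CH2:9]1` and `C[C@@H:2]1[CH:7]=[CH:3][CH2:4][C@@H:1](C=O)[CH2:9]1`. The six-membered ring runs C2, C7, C3, C4, C1, C9, with its double bond at C3-C7. The methyl group stays on C2 and the changed group on C1, and both of these ring atoms are bonded to C9.

Either member's barrier starts from the separated molecules; each structure is the one optimised in the gas phase, and the solvent model is laid on it by a single point; at 1.0 kcal/mol or less a gap counts as too close to call; all barriers here are electronic energies from one level, B3LYP-D3(BJ)/def2-SVP.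

The nitro member's barrier stands at 13.3 kcal/mol and the formyl member's at 14.8 kcal/mol in the gas phase; the nitro member's is the lower by 1.5 kcal/mol.

In a conductor-like polarizable continuum model of toluene one finds a barrier of 13.1 kcal/mol for the nitro member and of 14.9 kcal/mol for the formyl member; the nitro member's is the lower by 1.8 kcal/mol.

The change from the gas phase to the conductor-like model of toluene moves the nitro member's barrier by -0.2 kcal/mol and the formyl member's by +0.1 kcal/mol; the gap, the formyl member's barrier less the nitro member's, goes from +1.5 kcal/mol to +1.8 kcal/mol: a move of 0.3 kcal/mol.

Taking the counted pairs of the class together, 3,493 pairs of 3,736 reactions, by size, the median move is 0.4 kcal/mol for a barrier and 0.2 kcal/mol for a gap, and eight gaps of ten move by 0.5 kcal/mol or less; of the 2,041 pairs whose gap is called in the gas phase, the order is kept in the conductor-like model of toluene by 1,891, turned round by none and too close to call for 150; the count holds this pair too.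

When a further pair of the class is taken up, carry the gap over from the gas phase to the conductor-like model of toluene unchanged and allow 0.5 kcal/mol, which covers eight cases of ten; the barriers themselves move at least twice as far: 0.4 kcal/mol in the median against 0.2 kcal/mol; the 0.5 kcal/mol comes from the spread of the gaps' moves and holds nothing of the error of the continuum model.

This pair's own move of the gap, 0.3 kcal/mol, lies within the 0.5 kcal/mol of eight in ten; the nitro member has the lower barrier in the gas phase and in the conductor-like model of toluene alike: the order holds.

How often such an estimate holds was counted on some computed cases of the class; for further cases it may hold less often.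

On the same geometries the more reliable ωB97M-V/def2-TZVP gives gas-phase barriers of 20.4 kcal/mol for the nitro member and 21.6 kcal/mol for the formyl member.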